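I start with the drawing: `c1csc(/[CH:3]=[CH:6]/[CH:8]=[CH2:2])c1.CO/[CH:4]=[CH:7]/C#N>>CO[C@@H:4]1[CH2:2][CH:8]=[CH:6][C@@H:3](c2cccs2)[C@H:7]1C#N`. C3 carries the thienyl ring, and C2 is a methylene end. C4 carries the methoxy group, and C7 carries the cyano group. C2-C4 forms and C3-C7 forms, so two bonds form. C8-C6 rises to a double bond. C2-C8 drops to a single bond. C6-C3 drops to a single bond. C4-C7 drops to a single bond. The drawn product holds a ring of six atoms.

The step drawn here, read from left to right, is a Diels-Alder reaction.

What height should I look for? The forecaster reasoned that the cyano group would lower the acceptor orbital of the alkene. The forecaster reasoned that the methoxy group would partly cancel that activation. The forecaster expected the thienyl group to raise the donor orbital of the diene. From these structures one would expect a barrier above that of a strongly activated case. And the energy of the whole step? The forecaster reasoned that two new sigma bonds would replace two pi bonds. The forecaster expected lost conjugation of the thienyl and methoxy groups to offset part of that gain. The reaction should still run downhill.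

Now I fix my convention: unless something else is named, barriers are counted from the separated molecules and given in electronic energy, in the gas phase, at ωB97M-V/def2-TZVP//B3LYP-D3(BJ)/def2-SVP. This step's numbers are for its endo transition state, which lies above the exo one. The calculation gives a barrier that comes to 25.2 kcal/mol in electronic energy above the separated molecules at ωB97M-V/def2-TZVP//B3LYP-D3(BJ)/def2-SVP in the gas phase. On the height of the climb, the blind forecast of 23.5 kcal/mol for the barrier in electronic energy above the separated molecules at ωB97M-V/def2-TZVP//B3LYP-D3(BJ)/def2-SVP in the gas phase came out 1.7 kcal/mol too low, which counts as a hit.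

Where else can I start the count? I take the complex of the two partners as my second zero. From there I get a barrier that comes to 29.1 kcal/mol in electronic energy above the complex of the two partners at ωB97M-V/def2-TZVP//B3LYP-D3(BJ)/def2-SVP in the gas phase. I want the distance between the two zeros as well. Counted from the complex of the two partners the barrier in electronic energy at B3LYP-D3(BJ)/def2-SVP in the gas phase is 5.2 kcal/mol higher than counted from the separated molecules. The depth of the complex is no sharp number here: in a double-zeta basis close partners borrow each other's basis functions, and that lowers both the complex and the transition state by a few kcal/mol against the separated molecules.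

Next I turn to the level of theory. With the saddle point and the minima on both sides kept as optimised at B3LYP-D3(BJ)/def2-SVP, the barrier in electronic energy above the separated molecules in the gas phase comes to 19.2 kcal/mol at B3LYP-D3(BJ)/def2-SVP, 31.0 kcal/mol at B3LYP/6-31G(d), 17.2 kcal/mol at PBE0-D3(BJ)/def2-SVP, 22.7 kcal/mol at ωB97X-D/def2-SVP and 25.2 kcal/mol at ωB97M-V/def2-TZVP. I go through the shifts one at a time. In electronic energy in the gas phase, the change from B3LYP-D3(BJ)/def2-SVP to B3LYP/6-31G(d)//B3LYP-D3(BJ)/def2-SVP raises the barrier, counted from the separated molecules, by 11.8 kcal/mol. Next, in electronic energy in the gas phase, the change from B3LYP-D3(BJ)/def2-SVP to PBE0-D3(BJ)/def2-SVP//B3LYP-D3(BJ)/def2-SVP lowers the barrier, counted from the separated molecules, by 2.0 kcal/mol. Then, in electronic energy in the gas phase, the change from B3LYP-D3(BJ)/def2-SVP to ωB97X-D/def2-SVP//B3LYP-D3(BJ)/def2-SVP raises the barrier, counted from the separated molecules, by 3.5 kcal/mol.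

Solvent comes last. Going from the gas phase to a conductor-like polarizable continuum model of acetonitrile at B3LYP-D3(BJ)/def2-SVP, in electronic energy, moves the barrier, counted from the separated molecules, by 1.0 kcal/mol: the two values count as about the same. Going from the gas phase to the SMD (solvation model based on density) continuum model of acetonitrile at B3LYP-D3(BJ)/def2-SVP, in electronic energy, moves the barrier, counted from the separated molecules, by 0.8 kcal/mol: the two values count as about the same. I turn to the second solvent. Going from the gas phase to a conductor-like polarizable continuum model of toluene at B3LYP-D3(BJ)/def2-SVP, in electronic energy, moves the barrier, counted from the separated molecules, by 0.6 kcal/mol: the two values count as about the same. Going from the gas phase to the SMD (solvation model based on density) continuum model of toluene at B3LYP-D3(BJ)/def2-SVP, in electronic energy, raises the barrier, counted from the separated molecules, by 1.1 kcal/mol.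

Where does the step lead? The path ends with a -32.7 kcal/mol reaction energy in electronic energy between the minima at the two ends of the path at ωB97M-V/def2-TZVP//B3LYP-D3(BJ)/def2-SVP in the gas phase. I also note a -25.5 kcal/mol reaction energy in electronic energy between the minima at the two ends of the path at B3LYP-D3(BJ)/def2-SVP in the gas phase. The two sides as separate molecules show a -36.4 kcal/mol reaction energy in electronic energy between the separate, relaxed molecules of the two sides at ωB97M-V/def2-TZVP//B3LYP-D3(BJ)/def2-SVP in the gas phase. The blind forecast of -35.0 kcal/mol for the reaction energy in electronic energy between the separate, relaxed molecules of the two sides at ωB97M-V/def2-TZVP//B3LYP-D3(BJ)/def2-SVP in the gas phase came out 1.4 kcal/mol too high, which counts as a hit.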